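`CC(=O)c1ccc([C@@H:1]2[CH:5]=[CH:9][CH2:6][O:2][S@@:4]2=O)cc1>>CC(=O)c1ccc(/[CH:1]=[CH:5]\[CH:9]=[CH2:6])cc1.O=[S:4]=[O:2]`

`O=[S@@:4]1[O:2][CH2:6][CH:9]=[CH:5][C@@H:1]1c1c(F)c(F)c(F)c(F)c1F>>O=[S:4]=[O:2].Fc1c(F)c(F)c(/[CH:1]=[CH:5]\[CH:9]=[CH2:6])c(F)c1F`

The pair shown is made of two reactions of a single class: each time, from left to right as drawn, a retro-hetero-Diels-Alder loss of sulfur dioxide from a sultine to a diene.

Same in both members: the left-hand side is a single molecule, and its ring has six atoms, running C1, C5, C9, C6, O2, S4 and back to C1. C5 and C9 share a double bond there, and S4 carries one oxygen outside the ring as well as O2. The right-hand side is two molecules each time: sulfur dioxide, made of S4, O2 and that outer oxygen, and an open chain of four carbons, C1, C5, C9, C6.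

Bonds, once for both members. Gone on the right-hand side: C1-S4 breaks, and C6-O2 breaks. New on the right-hand side: C1-C5 rises to a double bond, C9-C6 rises to a double bond, and O2-S4 rises to a double bond. C5-C9 drops to a single bond.

The one change between the members is the group on C1. In the 4-acetylphenyl member it is a benzene ring with an acetyl group at the position opposite C1. In the pentafluorophenyl member it is a benzene ring with fluorine on all five open positions. On the left-hand side the group stands directly on C1, an atom whose bonds change. On the right-hand side it stands on C1 again, at the end of the diene. The acetyl group and the fluorines are further off, on the benzene ring, none of them on an atom whose bonds change.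

Either member's reaction energy is a difference between the separate, relaxed molecules of the two sides: right-hand side less left-hand side; the four numbers rest on the structures optimised at B3LYP-D3(BJ)/def2-SVP; lower means more negative or less positive, and a lower member is named only where the two differ by more than 1.0 kcal/mol; neither the kind of energy nor the medium changes: each number is an electronic reaction energy in the gas phase.

The reaction energies at B3LYP/def2-SVP are 6.3 kcal/mol (the 4-acetylphenyl member) and 4.3 kcal/mol (the pentafluorophenyl member); the pentafluorophenyl member's reaction energy is the lower of the two, by 2.0 kcal/mol.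

Taken at B3LYP-D3(BJ)/def2-SVP, the reaction energy is 14.4 kcal/mol in the 4-acetylphenyl member's case and 12.5 kcal/mol in the pentafluorophenyl member's: the pentafluorophenyl member is lower in reaction energy by 1.9 kcal/mol.

The pentafluorophenyl member's reaction energy less the 4-acetylphenyl member's equals the energy of an exchange on paper, in which the pentafluorophenyl member's reaction runs forwards and the 4-acetylphenyl member's backwards.

Putting B3LYP-D3(BJ)/def2-SVP in place of B3LYP/def2-SVP shifts the 4-acetylphenyl member's reaction energy by +8.1 kcal/mol and the pentafluorophenyl member's by +8.2 kcal/mol; with its sign, the difference is -2.0 kcal/mol before and -1.9 kcal/mol after the change, 0.1 kcal/mol apart.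

In this class, where 306 pairs of 266 reactions are counted, a pair's difference changes by a median of 0.2 kcal/mol, against 7.6 kcal/mol for a reaction energy alone, both as sizes; in eight pairs out of ten the change is 0.7 kcal/mol or less; 151 pairs can be ranked at B3LYP/def2-SVP, and at B3LYP-D3(BJ)/def2-SVP the ranking is unchanged in 142, reversed in none and lost, as too close, in 9; this pair was itself counted for the class.

In the case of one more pair from this class, take the difference at B3LYP-D3(BJ)/def2-SVP to be its value at B3LYP/def2-SVP: within 0.7 kcal/mol of that value eight times out of ten; of the 151 ranked pairs the ranking survives in 142; one reaction energy alone shifts by 7.6 kcal/mol in the median, at least double the 0.2 kcal/mol of a difference; the accuracy of either level is not what these counts test.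

This pair: a change of 0.1 kcal/mol in the difference, within the 0.7 kcal/mol that covers eight pairs in ten; and the pentafluorophenyl member keeps the lower reaction energy from B3LYP/def2-SVP to B3LYP-D3(BJ)/def2-SVP.

How often such an estimate holds was counted on some computed cases of the class; for further cases it may hold less often.

The def2-SVP basis is too small for the bonds of oxidised sulfur. On the same geometries the more reliable ωB97M-V/def2-TZVP gives reaction energies of +8.7 kcal/mol for the 4-acetylphenyl member and +6.4 kcal/mol for the pentafluorophenyl member.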